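Consider what the drawn structures place at the reacting atoms. In `[BH3-][NH2+]COC` the boron carries three hydrogens, and the nitrogen carries two hydrogens and a methoxymethyl group. In `O=CC1OCCO1` the carbonyl carbon carries one hydrogen and is bonded to a carbon of a ring. That ring has five members, two of them oxygen atoms, and the ring carbon that holds the carbonyl group stands between those two oxygens.

With labels on the reacting atoms, the reaction as drawn is `COC[NH2+:9][BH3-:7].C1COC([CH:2]=[O:4])O1>>COC[NH:9][BH2:7].C1COC([CH2:2][OH:4])O1`. As drawn, from left to right, this step is a transfer of two hydrogens from an amine borane to a carbonyl group. Of the hydrogens on the left, H7 on B7 and H9 on N9 are the two that move. H7-C2 and H9-O4 form, B7-H7 and H9-N9 break, and the C2-O4 double bond drops to a single bond. The right side holds `[BH2:7][NH:9]COC`, where B7 and N9 stay joined, and `[OH:4][CH2:2]C1OCCO1`, where C2 bears the former H7 and O4 bears the former H9. The drawing gives the two ends; the way between them is the matter of the calculation.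

For that way, the level is B3LYP-D3(BJ)/def2-SVP in the gas phase, the energies are given in electronic energy and a barrier is counted from the complex of the two partners, unless something else is named. By bond order is meant the Wiberg bond order in the IAO basis, by charge the IAO charge. Along the path, the bonds to look at are those at H7 and H9: at 2% of the stretch of the path in which the bonds change, the electronic energy at B3LYP-D3(BJ)/def2-SVP in the gas phase is 1.6 kcal/mol above the complex of the two partners, with H9-O4 at 1.77 Å (bond order 0.07), H7-C2 at 1.98 Å (0.08), H9-N9 at 1.04 Å (0.82), B7-H7 at 1.24 Å (0.87). The path has a single stage.

Where does the transition state lie on that path? The transition state lies at 42% of the stretch of the path in which the bonds change. How high does it stand? The path has a barrier of 4.5 kcal/mol in electronic energy above the complex of the two partners at B3LYP-D3(BJ)/def2-SVP in the gas phase. Next to it stands a barrier of 8.8 kcal/mol in electronic energy above the complex of the two partners at ωB97M-V/def2-TZVP//B3LYP-D3(BJ)/def2-SVP in the gas phase. How far have the forming and breaking bonds come at that point? At the transition state the four forming and breaking bonds stand, on average, at 35% of their change in bond order; under 40% counts as early and over 60% as late, so it is early; the per cent of the stretch measures something else, the place on the way. How do the two bonds at H7 stand to one another there? At the transition state, B7-H7 and H7-C2 are about equally far along. And how do the bonds at H9 stand against H7-C2? At the transition state, H9-O4 is less advanced than H7-C2, and at the transition state, H9-N9 is less advanced than H7-C2.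

Turn once more to the bonds at H7 and H9: at 98% of the stretch of the path in which the bonds change, the electronic energy at B3LYP-D3(BJ)/def2-SVP in the gas phase is 16.2 kcal/mol below the complex of the two partners, with H9-O4 at 0.98 Å (bond order 0.79), H7-C2 at 1.11 Å (0.88), H9-N9 at 1.86 Å (0.08), B7-H7 at 1.99 Å (0.06). The point at 98% of that stretch is not the path's end: its energy stands 9.2 kcal/mol above the minimum at the product end of the path. The calculation gives a reaction energy that comes to -25.4 kcal/mol in electronic energy between the minima at the two ends of the path at B3LYP-D3(BJ)/def2-SVP in the gas phase.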